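Problem. Take the step `C[CH:6](C)[CH2:9][CH2:8][CH:5]=O>>C[CH:6](C)[CH:5]=O.[CH2:8]=[CH2:9]`, in which the reactant `C[CH:6](C)[CH2:9][CH2:8][CH:5]=O` gives the two products `C[CH:6](C)[CH:5]=O` and `[CH2:8]=[CH2:9]`. How high is the barrier, and what are the lengths of C6-C5, C6-C9 and C8-C5 at the transition state? The answer is wanted in the following convention. The RGD1 data set reports no path followed from this saddle point at a DFT level; it assigned the saddle point to this reaction with a trained classifier. The saddle point and the energies are the set's: electronic energies at B3LYP-D3/TZVP in the gas phase, each side as the set optimised it, each molecule on its own. Ours, at B3LYP-D3(BJ)/def2-SVP on the set's geometries, are the bond orders (Wiberg, IAO basis) and the IAO charges.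

Solution. What has to be known at the outset is which bonds change. In the reactant the formyl carbon C5 is bonded to C8, C8 to C9, and C9 to C6, the carbon that bears two methyl groups. In the products C5 is bonded to C6, and C8 and C9 make up the second molecule. So C6-C5 forms, C6-C9 breaks, C8-C5 breaks, and C9-C8 rises to a double bond. The reacting atoms form a ring of four atoms at the transition state.

What could one say without numbers? The forecaster reasoned that a four-carbon ring of this kind demands severe distortion and gives poor orbital overlap. It thought that the carbonyl group on C5 and the tertiary centre C6 would help a little, but that neither would remove the basic handicap. The barrier was therefore expected to lie well above those of allowed pericyclic steps. For the geometry, the forecaster pictured C5 roughly between its old and its new partner, so both of its partial bonds should be long and nearly equal. It expected C8-C5 to be slightly the shorter of the two.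

How high is the barrier, then? The calculation gives a barrier of 92.4 kcal/mol above the reactant. On that height, the blind forecast of 72.0 kcal/mol for the barrier came out 20.4 kcal/mol too low. Where do the products stand? They come with a reaction energy that comes to 23.1 kcal/mol, and the back reaction has a reverse barrier above the separate products that comes to 69.3 kcal/mol.

How long are the three bonds? The optimised saddle point has 2.07 Å for C6-C5 and 2.45 Å for C6-C9 and 1.72 Å for C8-C5 at the transition state. For the new bond, the forecast of 2.15 Å for C6-C5 came out 0.08 Å too long, which counts as a hit. The forecast of 2.10 Å for C8-C5 came out 0.38 Å too long. How do the two breaking bonds compare? In bond order, the bond order of C6-C9 at the transition state, 0.24, is smaller than that of C8-C5, 0.63, and at the transition state, C6-C9 is further along than C8-C5.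

The answer: a barrier of 92.4 kcal/mol above the reactant at B3LYP-D3/TZVP; C6-C5 at 2.07 Å and C6-C9 at 2.45 Å and C8-C5 at 1.72 Å at the transition state.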